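`C[C@]1(CO)C[C@H:7]2[CH:6]=[CH:8][C@@H:4]1[C:9](=O)[O:1]2`

The bonds at stake are C4-C9 and C7-O1, and both break in `C[C@]1(CO)C[C@H:7]2[CH:6]=[CH:8][C@@H:4]1[C:9](=O)[O:1]2>>O=[C:9]=[O:1].C[C@]1(CO)C[CH:7]=[CH:6][CH:8]=[CH:4]1`. The step drawn here, read from left to right, is a retro-Diels-Alder loss of carbon dioxide from the bicyclic adduct of a 2-pyrone and an alkene. The reactant `C[C@]1(CO)C[C@H:7]2[CH:6]=[CH:8][C@@H:4]1[C:9](=O)[O:1]2` is a bicycle with C4 and C7 as its bridgeheads, each carrying one hydrogen. Three bridges join them. One is the alkene, C8 and C6, with C8 on C4 and C6 on C7. One is the ester unit, with the carbonyl carbon C9 on C4 and the ring oxygen O1 on C7. The third is a two-carbon chain: its end on C4 carries a methyl and a hydroxymethyl group, and its end on C7 is a methylene. C9 and O1 end up in `O=[C:9]=[O:1]`, where O1-C9 rises to a double bond. The other product is the six-membered ring `C[C@@]1(CO)[CH:4]=[CH:8][CH:6]=[CH:7]C1`. In this ring, C4-C8 rises to a double bond, C6-C7 rises to a double bond, and C8-C6 drops to a single bond. The zero of every barrier is the reactant at its lowest located minimum; the structures are the gas-phase ones throughout, and a solvent model is laid on them in single-point calculations; every barrier here is an electronic energy at B3LYP-D3(BJ)/def2-SVP. This step has a barrier of 28.4 kcal/mol in a conductor-like polarizable continuum model of acetonitrile and one of 28.7 kcal/mol in the SMD (solvation model based on density) continuum model of acetonitrile; the shift with the change of model is +0.3 kcal/mol. Across the 400 steps counted in this class, the same change of model shifts the barrier by +0.3 kcal/mol in the median, and by +0.1 kcal/mol to +0.4 kcal/mol in eight of ten; this step is one of the counted; it lies within that span. Turning to a further step of this class, to get the barrier in the SMD model of acetonitrile, add 0.3 kcal/mol to the one in the conductor-like model of acetonitrile; the margin on that is 0.2 kcal/mol, the span's greatest distance from the median; that margin is on the change of model alone; the margin of this class is larger than half of its median shift (0.2 kcal/mol against 0.3 kcal/mol): in eight of ten counted steps the barrier shifts the same way, by +0.1 kcal/mol at one end and +0.4 kcal/mol at the other. For the step at hand, 28.4 kcal/mol plus 0.3 kcal/mol gives 28.7 kcal/mol, the very value computed in the SMD model of acetonitrile, to the tenth; the barrier in the conductor-like model of acetonitrile, left as it is, lies 0.3 kcal/mol from the value computed in the SMD model of acetonitrile.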